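`CC(=O)[N-:6][N+:7](C)=[CH2:3].C[C:2]#[C:1]c1ccco1`

Two new bonds have to be made in this step, C3-C1 and N6-C2, and both can be read off the drawn reaction `CC(=O)[N-:6][N+:7](C)=[CH2:3].C[C:2]#[C:1]c1ccco1>>CC(=O)[N:6]1[N:7](C)[CH2:3][C:1](c2ccco2)=[C:2]1C`. As drawn, from left to right, this step is a 1,3-dipolar cycloaddition of an azomethine imine to an alkyne. In `CC(=O)[N-:6][N+:7](C)=[CH2:3]`, C3 is a methylene end doubly bonded to N7, which carries a methyl group and the formal positive charge; N6 carries the formal negative charge and an acetyl group. In `C[C:2]#[C:1]c1ccco1`, C1 and C2 are joined by a triple bond; C1 bears the furan ring and C2 a methyl group. The new bonds therefore link the methylene end to the furan-bearing carbon, and the nitrogen with the formal negative charge to the methyl-bearing carbon. C3-N7 drops to a single bond. C1-C2 is a triple bond on the left of the arrow and a double bond in `CC(=O)[N:6]1[N:7](C)[CH2:3][C:1](c2ccco2)=[C:2]1C`. The atoms N6, N7, C3, C1 and C2 make up the five-membered ring of that product, which carries no formal charges.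

The saddle point and the minima on both sides were optimised at B3LYP-D3(BJ)/def2-SVP, and each further level in this account is a single point on those geometries. How high is the barrier to that saddle point? How far does its value differ from level to level, and what does each level give for the reaction energy? The setting, unless another is named: electronic energy, B3LYP-D3(BJ)/def2-SVP, the gas phase, with a barrier measured from the separated molecules.

On the geometry's own level, the calculation gives a barrier of 6.1 kcal/mol in electronic energy above the separated molecules at B3LYP-D3(BJ)/def2-SVP in the gas phase. A first single point on those structures swaps the basis set and yields a barrier of 5.4 kcal/mol in electronic energy above the separated molecules at B3LYP-D3(BJ)/6-31G(d)//B3LYP-D3(BJ)/def2-SVP in the gas phase. A second single point keeps this basis set with another functional and comes out with a barrier of 8.0 kcal/mol in electronic energy above the separated molecules at M06-2X/6-31G(d)//B3LYP-D3(BJ)/def2-SVP in the gas phase. A third uses the basis set of the geometry with yet another functional, and its result is a barrier of 5.3 kcal/mol in electronic energy above the separated molecules at PBE0-D3(BJ)/def2-SVP//B3LYP-D3(BJ)/def2-SVP in the gas phase.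

Now the energy of the whole step, from the reactants to the product. The geometry's own level has a reaction energy that comes to -64.7 kcal/mol in electronic energy between the separate, relaxed molecules of the two sides at B3LYP-D3(BJ)/def2-SVP in the gas phase. The first single point yields a reaction energy that comes to -64.4 kcal/mol in electronic energy between the separate, relaxed molecules of the two sides at B3LYP-D3(BJ)/6-31G(d)//B3LYP-D3(BJ)/def2-SVP in the gas phase. The second has a reaction energy that comes to -67.3 kcal/mol in electronic energy between the separate, relaxed molecules of the two sides at M06-2X/6-31G(d)//B3LYP-D3(BJ)/def2-SVP in the gas phase. The third comes out with a reaction energy that comes to -73.7 kcal/mol in electronic energy between the separate, relaxed molecules of the two sides at PBE0-D3(BJ)/def2-SVP//B3LYP-D3(BJ)/def2-SVP in the gas phase.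

Each single point can now be set against the level on which the structures were optimised, barrier by barrier. For the first single point, in electronic energy in the gas phase, the change from B3LYP-D3(BJ)/def2-SVP to B3LYP-D3(BJ)/6-31G(d)//B3LYP-D3(BJ)/def2-SVP moves the barrier, counted from the separated molecules, by 0.7 kcal/mol: the two values count as about the same. For the second, in electronic energy in the gas phase, the change from B3LYP-D3(BJ)/def2-SVP to M06-2X/6-31G(d)//B3LYP-D3(BJ)/def2-SVP raises the barrier, counted from the separated molecules, by 1.9 kcal/mol. For the third, in electronic energy in the gas phase, the change from B3LYP-D3(BJ)/def2-SVP to PBE0-D3(BJ)/def2-SVP//B3LYP-D3(BJ)/def2-SVP moves the barrier, counted from the separated molecules, by 0.8 kcal/mol: the two values count as about the same. Outside that comparison, ωB97M-V/def2-TZVP, which benchmarks usually find more accurate, gives this step a barrier of 10.4 kcal/mol and a reaction energy of -63.3 kcal/mol on the same geometries.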